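`Fc1cc(F)cc([C:3]2=[CH:8][CH2:5][C:6](=[O:9])[CH2:7]2)c1>>[O+:9]#[C-:6].Fc1cc(F)cc([C:3]([CH:8]=[CH2:5])=[CH2:7])c1`

`Cl[C:3]1=[CH:8][CH2:5][C:6](=[O:9])[CH2:7]1>>[O+:9]#[C-:6].Cl[C:3]([CH:8]=[CH2:5])=[CH2:7]`

As drawn, from left to right, either reaction is a cheletropic loss of carbon monoxide from a cyclic ketone to a diene.

Single change between the two structures: C3 bears a 3,5-difluorophenyl group in the 3,5-difluorophenyl member and a chlorine atom in the chloro member. Each reactant is a five-membered cyclic ketone. C6 is the carbonyl carbon, double-bonded to O9, with the methylene carbons C5 and C7 on either side of it. C3 and C8 complete the ring and share its one carbon-carbon double bond; C3 is joined to C7, C8 to C5, and C8 carries one hydrogen.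

The bond changes are the same in both members. C5-C6 and C7-C6 break. C6-O9 rises to the triple bond drawn for carbon monoxide. In the four-carbon chain left behind, C5-C8 rises to a double bond, C3-C7 rises to a double bond and C8-C3 drops to a single bond.

Where the changed group sits: C3 has no bond to C6, but it is next to C7, an atom that loses a bond, and C3 itself is an end of two bonds whose drawn order changes. The bond from C3 to the group is drawn alike on both sides.

Products: carbon monoxide in both cases, plus a diene with the chain C7, C3, C8, C5. C7 and C5 are its methylene ends, and the group stays on the inner carbon C3.

Both members' barriers are counted from the reactant at its lowest located minimum; every barrier below is an electronic energy at B3LYP-D3(BJ)/def2-SVP; one set of geometries, from the gas phase, serves both media; which barrier is the lower is said only for gaps over 1.0 kcal/mol. The 3,5-difluorophenyl member comes to a barrier of 54.4 kcal/mol in the gas phase, the chloro member to one of 53.4 kcal/mol: the two lie 1.0 kcal/mol apart, too close to call. In a conductor-like polarizable continuum model of toluene the calculation gives 55.8 kcal/mol for the 3,5-difluorophenyl member and 54.5 kcal/mol for the chloro member; the chloro member's is the lower by 1.3 kcal/mol. Between the gas phase and the conductor-like model of toluene the two barriers move by +1.4 kcal/mol (the 3,5-difluorophenyl member) and +1.1 kcal/mol (the chloro member): the gap (the chloro member's barrier less the 3,5-difluorophenyl member's) goes from -1.0 kcal/mol to -1.3 kcal/mol and so moves by 0.3 kcal/mol. For the 320 pairs counted in this class, which 264 reactions make up, a gap moves by 0.1 kcal/mol in the median where a barrier moves by 1.1 kcal/mol (sizes alone), and by 0.3 kcal/mol or less in eight pairs of ten; taken over the 131 pairs whose gap is called in the gas phase: the same order in the conductor-like model of toluene in 122, the other order in none, too close to call in 9; the class's count takes in this pair too. Turning to a further pair of the class, carry the gap over from the gas phase to the conductor-like model of toluene unchanged and allow 0.3 kcal/mol, which covers eight cases of ten; a barrier by itself moves by 1.1 kcal/mol in the median, at least twice as far as a gap (0.1 kcal/mol); what is counted is what the change of medium does to a pair's gap, not the error of the continuum model. Worked on this pair: a move of 0.3 kcal/mol, within the allowance of 0.3 kcal/mol; the order of the two is too close to call in the gas phase and called in the conductor-like model of toluene, with the chloro member the lower.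

How often such an estimate holds was counted on some computed cases of the class; for further cases it may hold less often.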